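Bonds to make and break in `C/[CH:7]=[CH:9]\C.[CH2:4]1[O:6][O:2]1>>C[C@H:7]1[C@@H:9](C)[O:6]1.[CH2:4]=[O:2]`: C7-O6 and C9-O6 form, O6-O2 and O6-C4 break. I read the rest off the labels. O6 starts in a three-membered ring with O2 and C4. It ends in a new three-membered ring with C7 and C9, and each of those two carbons carries a methyl group. C7-C9 drops to a single bond. O2-C4 rises to a double bond, and those two atoms leave as the small product `C=O`. As drawn, from left to right, this step is an epoxidation of an alkene by a dioxirane.

Now I need the energy of this step, and I have one set of structures to work with. The saddle point and the minima on both sides were optimised at B3LYP-D3(BJ)/def2-SVP. Every other level here is a single point on those geometries. So I write down what is open. How high is the barrier at the level of the geometries? What does M06-2X/6-31G(d) do to it? What does M06-2X/def2-TZVP do to it? And what does the whole step come to at each of the three?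

I fix my terms before I touch a number. The level is B3LYP-D3(BJ)/def2-SVP in the gas phase, the energies are given in electronic energy and a barrier is counted from the separated molecules, unless something else is named.

I take the shifts before the barriers themselves, one level at a time. I begin with M06-2X/6-31G(d). Set against B3LYP-D3(BJ)/def2-SVP, M06-2X/6-31G(d)//B3LYP-D3(BJ)/def2-SVP raises the barrier, counted from the separated molecules, by 14.2 kcal/mol; both barriers are in electronic energy in the gas phase. I keep the same geometries and turn to M06-2X/def2-TZVP. Set against B3LYP-D3(BJ)/def2-SVP, M06-2X/def2-TZVP//B3LYP-D3(BJ)/def2-SVP raises the barrier, counted from the separated molecules, by 15.2 kcal/mol; both barriers are in electronic energy in the gas phase.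

Now I want the barriers themselves, in the same order of levels. With the saddle point and the minima on both sides kept as optimised at B3LYP-D3(BJ)/def2-SVP, the barrier in electronic energy above the separated molecules in the gas phase comes to 6.1 kcal/mol at B3LYP-D3(BJ)/def2-SVP, 20.3 kcal/mol at M06-2X/6-31G(d) and 21.3 kcal/mol at M06-2X/def2-TZVP.

That leaves the two ends of the path. Where do the products lie against the reactants? I start from the level of the geometries, and the calculation has a reaction energy that comes to -58.6 kcal/mol in electronic energy between the separate, relaxed molecules of the two sides at B3LYP-D3(BJ)/def2-SVP in the gas phase. Next I write down a reaction energy that comes to -58.9 kcal/mol in electronic energy between the separate, relaxed molecules of the two sides at M06-2X/6-31G(d)//B3LYP-D3(BJ)/def2-SVP in the gas phase. I close the list with a reaction energy that comes to -58.5 kcal/mol in electronic energy between the separate, relaxed molecules of the two sides at M06-2X/def2-TZVP//B3LYP-D3(BJ)/def2-SVP in the gas phase.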